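`C[C:7]#[N:2].N[NH:9][CH:6]=O`

Look at the drawn structures with me before any number comes in. One reactant is the same in both members, `C[C:7]#[N:2]`, a methyl group on a carbon-nitrogen triple bond. The other reactant is a formyl group on a nitrogen, N9, and N9 bears one further group. In the amino member that reactant is `N[NH:9][CH:6]=O`; in the hydroxy member it is `O=[CH:6][NH:9]O`. Where does the varied group sit? Directly on N9, an atom of the reacting ring.

Which bonds change between reactant and product? C7-N9 forms. N2-C6 forms. N9-C6 breaks. The formyl group stands on N9 in the reactant and on N2 in the product, `C/[C:7](=[N:2]/[CH:6]=O)[NH:9]N` or `C/[C:7](=[N:2]/[CH:6]=O)[NH:9]O`. The reacting atoms C7, N2, C6 and N9 make a ring of four atoms at the transition state.

What would you say from the structures alone? The forecaster reasoned that an amino neighbour pulls less density out of N9 than a hydroxy neighbour does. It reasoned that the lone pair on N9 should therefore be more available for attack on C7 in the amino member. The forecaster thought that the hydroxy group should make N9 a better leaving group from C6, but it judged that making the bond to C7 should be the more demanding part. The amino member was expected to have the lower barrier, with the gap kept small by that offset.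

Now you need energies, and a convention for them: what follows is electronic energy at B3LYP-D3/TZVP in the gas phase wherever nothing else is named, with each barrier counted from the separate reactants, each as the data set optimised it on its own. The energies are the RGD1 data set's own, at B3LYP-D3/TZVP; the set assigned each saddle point to its reaction with a trained classifier and reports no path followed from any of them at a DFT level; bond orders and charges are ours, at B3LYP-D3(BJ)/def2-SVP on the data set's geometries.

How do the two barriers stand? The calculation gives that the barrier in electronic energy at B3LYP-D3/TZVP in the gas phase (above the separate reactants, each as the data set optimised it on its own) of the hydroxy member lies 5.9 kcal/mol below that of the amino member. On which member lies below: the blind forecast that the amino member would have the lower barrier does not hold: the barrier in electronic energy at B3LYP-D3/TZVP in the gas phase (above the separate reactants, each as the data set optimised it on its own) for the amino member, 54.3 kcal/mol, is higher than that for the hydroxy member, 48.4 kcal/mol. On the size of the gap: the blind forecast of 3.0 kcal/mol for the gap by which the amino member would lie below the other, both barriers taken in electronic energy at B3LYP-D3/TZVP in the gas phase (above the separate reactants, each as the data set optimised it on its own), came out 8.9 kcal/mol too large.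

Next, set the two saddle points side by side. A word on terms: by bond order is meant the Wiberg bond order in the IAO basis, by charge the IAO charge, at B3LYP-D3(BJ)/def2-SVP on the data set's geometries. The varied group stands on N9. The bond to ask about is C7-N9, and here the calculation gives that the share of its change in bond order that C7-N9 has made at the transition state of the hydroxy member, 43%, is smaller than that at the transition state of the amino member, 50%. What about the other two bonds and the formyl carbon? By the calculation, the two members are about the same in the share of its change in bond order that N2-C6 has made, the share of its change in bond order that N9-C6 has made and the charge on C6, all at the transition state.

Then the charges around the ring. For the atom that bears the varied group, the calculation gives that the charge on N9 at the transition state of the amino member, -0.17 e, is more negative than that at the transition state of the hydroxy member, -0.12 e. For its new bonding partner, the charge on C7 at the transition state of the hydroxy member, 0.23 e, is more positive than that at the transition state of the amino member, 0.20 e. For the nitrile nitrogen, the charge on N2 at the transition state of the hydroxy member, -0.36 e, is more positive than that at the transition state of the amino member, -0.39 e.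

And the product side of each step? The calculation gives that the reaction energy in electronic energy at B3LYP-D3/TZVP in the gas phase (between the molecules of the two sides, each as the data set optimised it on its own) for the amino member, -6.6 kcal/mol, is higher than that for the hydroxy member, -10.2 kcal/mol.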